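The forecaster in this case could see the two reacting molecules, the bonds that change, the level of theory, the medium and what was asked. No number of the calculation lay before it. Partner A is `N[CH2:7][OH:1]`, which bears H1, O1, H7 and C7, and partner B is `O=[N:9][O:8]O`, which bears O8 and N9. The reaction as drawn is `N[CH2:7][OH:1].O=[N:9][O:8]O>>N[CH:7]=[O:1].O[OH:8].O=[NH:9]`, and its products are `N[CH:7]=[O:1]`, `O[OH:8]` and `[NH:9]=O`. H1 passes from O1 to O8, and H7 passes from C7 to N9. Two bonds form, H7-N9 and H1-O8, and three break, C7-H7, O1-H1 and O8-N9, while C7-O1 rises to a double bond. The reacting atoms form a ring of six atoms at the transition state.

The forecaster pictured H1 moving as a proton and H7 leaving as a hydride-like hydrogen. It expected a strongly energy-releasing step because a carbonyl group should form and a fragile oxygen-nitrogen bond should break. From that release the forecaster concluded that the transition state should be early. The forecaster assumed that the lone pair of the amino nitrogen should push electron density into the forming carbonyl group. It reasoned that this push should ease the departure of H7 from C7. The forecaster thought that the departing oxygen O8 should drag electron density away from N9, and it judged that N9 should therefore accept H7 well. The forecaster reasoned that the tight cyclic arrangement should cost energy, and it reasoned that the carbon-hydrogen bond to be broken should cost energy too. Weighing these features, the forecaster guessed a value for the barrier above the complex of the two molecules. For an early transition state one would expect O1-H1 to be only slightly stretched, and H1-O8 should still be long there.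

The calculation can be followed in four stages: what the step yields, how high it climbs, what the climb is spent on, and where each bond stands at the top. What follows is electronic energy at M06-2X/def2-TZVP on geometries from B3LYP-D3(BJ)/def2-SVP in the gas phase wherever nothing else is named, with each barrier counted from the complex of the two partners. The step as a whole comes with a reaction energy of -18.8 kcal/mol in electronic energy between the minima at the two ends of the path at M06-2X/def2-TZVP//B3LYP-D3(BJ)/def2-SVP in the gas phase. The path runs in one stage.

And how high is the climb? Keeping the structures of the saddle point and of the minima on both sides as B3LYP-D3(BJ)/def2-SVP gave them, the barrier in electronic energy above the complex of the two partners in the gas phase is 13.6 kcal/mol at B3LYP-D3(BJ)/def2-SVP, 31.7 kcal/mol at ωB97M-V/def2-TZVP and 31.3 kcal/mol at M06-2X/def2-TZVP. The blind forecast of 14.0 kcal/mol for the barrier in electronic energy above the complex of the two partners at M06-2X/def2-TZVP//B3LYP-D3(BJ)/def2-SVP in the gas phase lies 17.3 kcal/mol under the calculated value.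

What is the climb spent on? Each partner has to take on the shape it has at the top. The electronic distortion energy of partner A at B3LYP-D3(BJ)/def2-SVP in the gas phase, 37.4 kcal/mol, is larger than that of partner B, 19.9 kcal/mol. Against these costs stands an electronic interaction energy of -38.6 kcal/mol between the two distorted partners at the transition state at B3LYP-D3(BJ)/def2-SVP in the gas phase.

The frontier orbitals come next. The gap from the HOMO of partner B to the LUMO of partner A at B3LYP-D3(BJ)/def2-SVP, 9.0 eV, is larger than the gap from the HOMO of partner A to the LUMO of partner B at B3LYP-D3(BJ)/def2-SVP, 3.7 eV. By bond order is meant the Wiberg bond order in the IAO basis, by charge the IAO charge, at B3LYP-D3(BJ)/def2-SVP. Partner A has given up 0.43 e of charge at the transition state, and partner B has taken up 0.43 e of charge at the transition state. The two reacting atoms of partner B can each be followed along the path. For O8 the calculation sets -0.15 e on O8 at the reactant end of the path beside -0.32 e on O8 at the transition state. For N9 the pair is 0.27 e on N9 at the reactant end of the path and 0.12 e on N9 at the transition state.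

The geometry remains, beginning with the two bonds to H1. The optimised structures have an O1-H1 distance of 0.97 Å at the reactant end of the path and an O1-H1 distance of 1.05 Å at the transition state. The forecast of 1.10 Å for O1-H1 is 0.05 Å longer than the calculated value and counts as a hit. The oxygen O8 receives H1, and the calculation places an H1-O8 distance of 1.00 Å at the product end of the path beside an H1-O8 distance of 1.46 Å at the transition state. The forecast of 1.30 Å for H1-O8 is 0.16 Å shorter than the calculated value.

The transfer of H7 shows a C7-H7 distance of 1.12 Å at the reactant end of the path and a C7-H7 distance of 1.41 Å at the transition state. At its new partner N9 stand an H7-N9 distance of 1.29 Å and an H7-N9 distance of 1.06 Å at the product end of the path. The bond that breaks between the two atoms of partner B shows an O8-N9 distance of 1.50 Å at the reactant end of the path and an O8-N9 distance of 1.89 Å at the transition state.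

How far has each bond come in terms of bond order? C7-H7 has covered 59% of the way to its product bond order, and H7-N9 has covered 60% of the way to its product bond order. O1-H1 has covered 30% of the way to its product bond order, and H1-O8 has covered 30% of the way to its product bond order. O8-N9 has covered 49% of the way to its product bond order. For the future carbonyl group, the calculation shows C7-O1 with a bond order of 1.20. On average the several forming and breaking bonds stand at 45% of their change in bond order. The step as a whole carries a synchronicity of 0.83 at the transition state. On the place of the transition state along the path, the blind forecast that the transition state would be early does not hold: the transition state is central.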